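What the forecaster could see were the two structures and the bonds that change, along with the level and the medium; what it could not see was any number of the calculation. The step as drawn is `Clc1ccccc1[N:3]=[N+:5]=[N-:4].C[Se][CH:2]=[CH2:9]>>C[Se][C@H:2]1[N:3](c2ccccc2Cl)[N:5]=[N:4][CH2:9]1`.

As drawn, from left to right, this step is a 1,3-dipolar cycloaddition of an azide to an alkene.

Partner A is `[N-:4]=[N+:5]=[N:3]c1ccccc1Cl`, which bears N3, N4 and N5, and partner B is `[CH2:9]=[CH:2][Se]C`, which bears C2 and C9. N3 carries the ring with the chlorine, N5 is the central nitrogen of the chain and N4 its terminal nitrogen. C2 carries the selenium and C9 is the methylene end. The bonds N3-C2 and N4-C9 form, and a five-membered ring closes.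

How should the two new bonds compare? The forecaster reasoned that the selenium group would raise the highest occupied orbital of the alkene and concentrate it on C9. It reasoned that the terminal nitrogen N4 should seek C9 and that N3 should close onto C2. The forecaster expected N4-C9 to be the shorter bond at the transition state and N3-C2 the longer one.

Where on the path should the transition state lie? The forecaster argued that both partners would be distorted and that the new bonds would still stand short of their final lengths. It concluded that the transition state would be early, closer to the reactants than to the product.

How high should the barrier be? The forecaster thought that organic azides would be sluggish partners. It expected the selenium group to give only modest acceleration. It reasoned from these two points to a single value above the complex.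

The geometry of the saddle point comes first. The optimised structure has N4-C9 at 2.04 Å at the transition state.

The forecast of 2.12 Å for N4-C9 came out 0.08 Å too long, which counts as a hit.

At the other end of the new ring, the structure has N3-C2 at 2.27 Å.

The forecast of 2.40 Å for N3-C2 came out 0.13 Å too long, which counts as a hit.

For scale, the finished ring has N3-C2 at 1.46 Å at the product end of the path and N4-C9 at 1.47 Å.

Bond orders are Wiberg bond orders in the IAO basis and charges are IAO charges, at B3LYP-D3(BJ)/def2-SVP. How far have the bonds come? The saddle point carries N3-C2 with a bond order of 0.26 at the transition state and N4-C9 with a bond order of 0.43. Within the partners, the same structure has N3-N5 with a bond order of 1.36, N4-N5 with a bond order of 2.06 and C2-C9 with a bond order of 1.50. N3-C2 stands at 26% of its change in bond order, and N4-C9 stands at 43% of its change in bond order. On average the two forming bonds stand at 35% of their change in bond order. The blind forecast that the transition state would be early holds: this is an early transition state. The path runs in one stage. Along the path N4-C9 changes before N3-C2.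

What passes between the partners on the way there? Partner A has taken up 0.15 e of charge at the transition state, and partner B has given up 0.15 e of charge at the transition state. As for the frontier orbitals, partner B offers the HOMO of partner B at -5.7 eV at B3LYP-D3(BJ)/def2-SVP, and partner A offers the LUMO of partner A at -1.3 eV at B3LYP-D3(BJ)/def2-SVP. The gap from the HOMO of partner A to the LUMO of partner B at B3LYP-D3(BJ)/def2-SVP, 6.7 eV, is larger than the gap from the HOMO of partner B to the LUMO of partner A at B3LYP-D3(BJ)/def2-SVP, 4.4 eV.

Now the energies. What follows is electronic energy at ωB97M-V/def2-TZVP on geometries from B3LYP-D3(BJ)/def2-SVP in the gas phase, with each barrier counted from the complex of the two partners, wherever nothing else is named.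

What does it cost to bring the partners into the shape of the saddle point? The electronic distortion energy of partner B at B3LYP-D3(BJ)/def2-SVP in the gas phase, 6.7 kcal/mol, is smaller than that of partner A, 23.9 kcal/mol. The 23.9 kcal/mol of electronic energy to distort partner A, the 6.7 kcal/mol of electronic energy to distort partner B and the electronic interaction energy of -20.6 kcal/mol between them add up to the barrier of 10.0 kcal/mol in electronic energy above the separated molecules at B3LYP-D3(BJ)/def2-SVP in the gas phase. The same saddle point also carries a barrier of 17.9 kcal/mol at B3LYP-D3(BJ)/def2-SVP in the gas phase, in electronic energy, above the complex of the two partners. The depth of the complex is no sharp number here: in a double-zeta basis close partners borrow each other's basis functions, and that lowers both the complex and the transition state by a few kcal/mol against the separated molecules.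

What does a surrounding medium do to that climb? The barrier, counted from the separated molecules, rises by 1.4 kcal/mol on the way from the gas phase into a conductor-like polarizable continuum model of acetonitrile, at B3LYP-D3(BJ)/def2-SVP, in electronic energy. The barrier, counted from the separated molecules, moves by 0.7 kcal/mol on the way from the gas phase into the SMD (solvation model based on density) continuum model of toluene, at B3LYP-D3(BJ)/def2-SVP, in electronic energy: the two values count as about the same.

The step as a whole carries a reaction energy of -26.5 kcal/mol at ωB97M-V/def2-TZVP//B3LYP-D3(BJ)/def2-SVP in the gas phase, in electronic energy, between the minima at the two ends of the path.

What remains is the height of the climb from the complex. The step has to clear a barrier of 23.1 kcal/mol at ωB97M-V/def2-TZVP//B3LYP-D3(BJ)/def2-SVP in the gas phase, in electronic energy, above the complex of the two partners.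

The blind forecast of 17.0 kcal/mol for the barrier in electronic energy above the complex of the two partners at ωB97M-V/def2-TZVP//B3LYP-D3(BJ)/def2-SVP in the gas phase came out 6.1 kcal/mol too low.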